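`F[CH2:11]/[CH:6]=[CH:2]\[CH:9]=[CH:3]/[CH:1]=[CH2:4]>>F/[CH:11]=[CH:6]/[CH:2]=[CH:9]\[CH:3]=[CH:1]/[CH3:4]` is the fluoro member, and `Fc1ccc([CH2:11]/[CH:6]=[CH:2]\[CH:9]=[CH:3]/[CH:1]=[CH2:4])cc1>>Fc1ccc(/[CH:11]=[CH:6]/[CH:2]=[CH:9]\[CH:3]=[CH:1]/[CH3:4])cc1` is the 4-fluorophenyl member. Taken from left to right as drawn, the one reaction is a [1,7]-sigmatropic hydrogen shift and so is the other.

Both reactions share one labelled chain of seven carbon atoms, read from C11 through C6, C2, C9, C3 and C1 to C4, and one named hydrogen atom, H11. On the left-hand side of each reaction, C11 is a saturated carbon that carries H11, a second hydrogen atom and the varied group, while C4 is a methylene end of the chain. On the right-hand side of each reaction, C4 is a methyl carbon that carries the former H11, and C11 carries one hydrogen atom and the varied group. The right-hand side has the bond H11-C4, which the left-hand side lacks, and H11-C11 is gone. C11-C6, C2-C9 and C3-C1 each rises to a double bond; C6-C2, C9-C3 and C1-C4 each drops to a single bond. The one change from member to member is the varied group: a fluorine atom in the fluoro member, and in the 4-fluorophenyl member a ring joined through the carbon opposite its fluorine. On both sides of each reaction this group sits on C11, an atom whose bonds change.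

The four reaction energies are electronic energies, computed at B3LYP-D3(BJ)/def2-SVP; which member has the lower, that is the more negative, reaction energy is said only for differences above 1.0 kcal/mol; both reaction energies are defined alike: the difference between the reactant and the product, each at its lowest located minimum, with the left-hand side subtracted; the same structures, those optimised in the gas phase, are used in both media. The fluoro member's reaction energy in the gas phase amounts to -4.7 kcal/mol, the 4-fluorophenyl member's to -7.8 kcal/mol; the two differ by 3.1 kcal/mol, with the 4-fluorophenyl member the lower. The fluoro member has a reaction energy of -4.1 kcal/mol in a conductor-like polarizable continuum model of acetonitrile, the 4-fluorophenyl member one of -8.0 kcal/mol: a difference of 3.9 kcal/mol, and the 4-fluorophenyl member lies lower. The difference, the 4-fluorophenyl member's reaction energy less the fluoro member's, is itself a reaction energy: that of a formal exchange, the 4-fluorophenyl member's reaction run forwards and the fluoro member's run backwards. Between the gas phase and the conductor-like model of acetonitrile the shifts in reaction energy are +0.6 kcal/mol for the fluoro member, -0.2 kcal/mol for the 4-fluorophenyl member; with its sign, the difference is -3.1 kcal/mol before and -3.9 kcal/mol after the change, 0.8 kcal/mol apart. Within the class (140 counted pairs from 63 reactions), the median sizes are 0.2 kcal/mol for the shift of a reaction energy and 0.2 kcal/mol for the change of a difference; in eight pairs out of ten the change stays at 0.6 kcal/mol or less; ranking is possible in the gas phase for 90 pairs: in the conductor-like model of acetonitrile the ranking comes out the same in 87, opposite in none, too close to call in 3; this pair is part of that count. If the pair is a new one of this class, the difference in the gas phase is kept as the estimate in the conductor-like model of acetonitrile, with 0.6 kcal/mol either way covering eight cases out of ten; in 87 of the 90 ranked pairs the lower member stays the same; in this class one reaction energy alone shifts no more than a difference changes: 0.2 kcal/mol against 0.2 kcal/mol in the median; the accuracy of the continuum model is not what these counts test. For this pair the rule is off by 0.8 kcal/mol, a miss outside the 0.6 kcal/mol that covers eight pairs in ten; the ranking is the same both times: the 4-fluorophenyl member lies lower in the gas phase and in the conductor-like model of acetonitrile.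

How often such an estimate holds was counted on some computed cases of the class; for further cases it may hold less often.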